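The starting molecule `C[NH:3][CH2:4][C@@H:6](C)[O:2]C` is a saturated chain in which two neighbouring carbons carry the two heteroatom groups. C6 is a secondary carbon: it bears a methyl group, one hydrogen and the methoxy oxygen O2. C4 is a methylene carbon, and it bears the nitrogen N3 of the methylamino group. In the product `C[NH:3][C@@H:6](C)[CH2:4][O:2]C` the two groups have changed places, while the carbon-carbon link of C4 and C6 is drawn the same on both sides.

Which bonds must change can be read off the labelled reaction `C[O:2][C@H:6](C)[CH2:4][NH:3]C>>C[O:2][CH2:4][C@H:6](C)[NH:3]C`. C6-N3 forms and C4-O2 forms. C6-O2 breaks and C4-N3 breaks. The four reacting atoms make up a ring of four atoms at the transition state.

What would one expect from the structures alone? The forecaster reasoned that the nitrogen is the better nucleophile and that the methoxy group on the secondary carbon is the better leaving group. It reasoned that the nitrogen lone pair would swing onto C6 while the oxygen departs, giving a bridged arrangement with separated charge as the highest point. The forecaster thought that the displaced oxygen would then attack C4, and that its approach would run ahead of the loss of C4-N3. The transition state should lie midway, the forecaster argued, since the bonds at C6 would be exchanged there and those at C4 untouched. The path was expected to fall into two stages, nitrogen migration and then oxygen migration. The forecaster assumed that separated charge with no medium to support it would set the height of the barrier.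

Some conventions are needed for the walk along the path. For the energies, the level is B3LYP-D3(BJ)/def2-SVP in the gas phase and the energies are given in electronic energy, unless something else is named; a barrier is counted from the minimum at the reactant end of the path. For the bonds, the bond orders are of Wiberg's kind, in the IAO basis and the charges are IAO charges.

Where do the four atoms stand at the reactant end of the stretch? The pair of bonds at C6 is the thing to look at here, and at 2% of the stretch of the path in which the bonds change the electronic energy at B3LYP-D3(BJ)/def2-SVP in the gas phase is 30.0 kcal/mol above the minimum at the reactant end of the path, with C6-N3 at 2.20 Å (bond order 0.07), C4-O2 at 2.43 Å (0.01), C6-O2 at 1.70 Å (0.80), C4-N3 at 1.45 Å (0.98).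

Where is the top of the path? In the calculation the transition state comes at 49% of the stretch of the path in which the bonds change. On its location, the blind forecast that the transition state would be central holds: judged by how far the bond changes have come, the transition state is central.

How high is that top? The climb comes out as an 81.9 kcal/mol barrier in electronic energy above the minimum at the reactant end of the path at B3LYP-D3(BJ)/def2-SVP in the gas phase. A second level on the same geometries gives an 80.6 kcal/mol barrier in electronic energy above the minimum at the reactant end of the path at ωB97M-V/def2-TZVP//B3LYP-D3(BJ)/def2-SVP in the gas phase. Regarding the height, the blind forecast of 55.0 kcal/mol for the barrier in electronic energy above the minimum at the reactant end of the path at B3LYP-D3(BJ)/def2-SVP in the gas phase came out 26.9 kcal/mol too low.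

Do the four bonds change as one or in sequence? Comparing the two carbon-oxygen bonds, along the path C6-O2 changes before C4-O2. Comparing the two carbon-nitrogen bonds, along the path C4-N3 lags behind C6-N3. For the pair of bonds at C4, the blind forecast that C4-O2 would change before C4-N3 along the path stays open: the calculation does not settle it. The forecast that the path would run in two stages does not hold: the path runs in one stage.

What remains to be looked at is the product end, where the bonds at C4 deserve attention: at 99% of the stretch of the path in which the bonds change the electronic energy at B3LYP-D3(BJ)/def2-SVP in the gas phase is 26.1 kcal/mol above the minimum at the reactant end of the path, with C6-N3 at 1.47 Å (bond order 0.97), C4-O2 at 1.65 Å (0.83), C6-O2 at 2.45 Å (0.01), C4-N3 at 2.18 Å (0.08).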